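`C[c:3]1[c:1](O)[n:6]o[c:4]1N`

Question: how high is the barrier for closing the C4-N6 bond across the ring of `C[c:3]1[c:1](O)[n:6]o[c:4]1N`, and by how much does that figure move when the level of theory is changed on the same set of geometries?

At the saddle point the two atoms that become joined, C4 and N6, form a ring of three atoms with the ring oxygen, a spectator, while the reacting atoms C4, C3, C1 and N6 form a larger ring. To see where these rings come from, read the labelled reaction `C[c:3]1[c:1](O)[n:6]o[c:4]1N>>C[C:3]1=[C:1](O)[N:6]2O[C:4]21N`. The reactant `C[c:3]1[c:1](O)[n:6]o[c:4]1N` is a ring of five atoms: C3 bears a methyl group, C1 bears a hydroxyl group, N6 stands beside the ring oxygen, and C4, on the other side of that oxygen, bears an amino group. In the reactant C4 and N6 are linked only indirectly, through the oxygen between them and, the other way round the ring, through C3 and C1. In the product `C[C:3]1=[C:1](O)[N:6]2O[C:4]21N` the bond C4-N6 forms. The product is therefore bicyclic, and C4 now carries four single bonds: to C3, to N6, to the ring oxygen and to the amino nitrogen. The double bond of the product is drawn between C3 and C1.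

The saddle point and the minima on both sides of it were optimised at B3LYP-D3(BJ)/def2-SVP in the gas phase. Every other level is a single point on those geometries. Three things are open. How high is the barrier at each level? What does the step cost from one minimum to the other? How does each change of level move the barrier?

A convention comes before the energies: unless something else is named, an energy here is an electronic energy at B3LYP-D3(BJ)/def2-SVP in the gas phase, and a barrier is counted from the minimum at the reactant end of the path.

For the barriers the calculation gives the following result: on the geometries optimised at B3LYP-D3(BJ)/def2-SVP, the saddle point's and those of the minima on both sides, the barrier in electronic energy above the minimum at the reactant end of the path in the gas phase comes to 75.2 kcal/mol at B3LYP/def2-SVP, 74.1 kcal/mol at M06-2X/def2-TZVP, 72.8 kcal/mol at ωB97M-V/def2-TZVP and 75.9 kcal/mol at B3LYP-D3(BJ)/def2-SVP.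

The reaction energies come next, in the same order of levels. Without the dispersion term the calculation gives a reaction energy of 68.3 kcal/mol in electronic energy between the minima at the two ends of the path at B3LYP/def2-SVP//B3LYP-D3(BJ)/def2-SVP in the gas phase. With that term, at the level of the geometries, it gives a reaction energy of 69.0 kcal/mol in electronic energy between the minima at the two ends of the path at B3LYP-D3(BJ)/def2-SVP in the gas phase. The next functional yields a reaction energy of 65.5 kcal/mol in electronic energy between the minima at the two ends of the path at M06-2X/def2-TZVP//B3LYP-D3(BJ)/def2-SVP in the gas phase. The remaining one yields a reaction energy of 64.7 kcal/mol in electronic energy between the minima at the two ends of the path at ωB97M-V/def2-TZVP//B3LYP-D3(BJ)/def2-SVP in the gas phase.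

Now the shifts of the barrier against the level of the geometries. As for the dispersion term, at B3LYP-D3(BJ)/def2-SVP, in electronic energy, the D3(BJ) dispersion term moves the barrier, counted from the minimum at the reactant end of the path, by 0.7 kcal/mol, which counts as about the same. According to the calculation, going from B3LYP-D3(BJ)/def2-SVP to M06-2X/def2-TZVP//B3LYP-D3(BJ)/def2-SVP, in electronic energy in the gas phase, lowers the barrier, counted from the minimum at the reactant end of the path, by 1.8 kcal/mol. Likewise, going from B3LYP-D3(BJ)/def2-SVP to ωB97M-V/def2-TZVP//B3LYP-D3(BJ)/def2-SVP, in electronic energy in the gas phase, lowers the barrier, counted from the minimum at the reactant end of the path, by 3.1 kcal/mol.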